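The forecaster thought at first sight of `C[N-:3][N+:5]#[C:2]C(F)(F)F.C1COC(C[C:6]#[CH:8])O1>>C[n:3]1[n:5][c:2](C(F)(F)F)[c:6](CC2OCCO2)[cH:8]1` that two unsaturated fragments joining into one ring should offer a large driving force. The step drawn here, read from left to right, is a 1,3-dipolar cycloaddition of a nitrile imine to an alkyne. Partner A is `C[N-:3][N+:5]#[C:2]C(F)(F)F`, which bears C2, N3 and N5, and partner B is `[CH:8]#[C:6]CC1OCCO1`, which bears C6 and C8.

What must change can be read off the drawing. C2 carries the trifluoromethyl group and N3 the methyl group, with N5 between them. C6 carries a methylene group linked to a ring with two oxygen atoms, and C8 carries only hydrogen. Two bonds form, C2-C6 and N3-C8, and the product holds a ring of five atoms: N3, N5, C2, C6 and C8.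

Which of the two forming bonds should be the shorter at the saddle point? The forecaster reasoned that electrons should flow from the alkyne into the dipole carbon C2. It concluded that C2-C6 should run ahead of N3-C8. The forecaster pictured the carbon-carbon contact as the shorter one and the nitrogen-carbon contact as somewhat longer.

How far along the path should the saddle point lie? The forecaster argued that a large driving force should leave the new bonds only partly developed there. It judged that the transition state should be early.

And how high should the climb be? The forecaster thought the trifluoromethyl group should make this reactive dipole more electrophilic. It expected the unactivated alkyne and the distortion of the linear dipole to cost energy. The forecaster inferred a figure for the barrier from these two sides, counted from the separated molecules.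

What, then, does the saddle point look like? It is a true one, with a single imaginary frequency of 359i cm-1. The path runs in one stage. The motion across it is shared: C2-C6 makes up 52% of the stretching of the two forming bonds in the imaginary mode, and N3-C8 makes up 48% of the stretching of the two forming bonds in the imaginary mode.

How long are the new contacts there? The optimised structure has C2-C6 at 2.38 Å at the transition state, and the forecast of 2.25 Å for C2-C6 is 0.13 Å shorter than the calculated value and counts as a hit. Across the forming ring stands N3-C8 at 2.35 Å. The forecast of 2.40 Å for N3-C8 is 0.05 Å longer than the calculated value and counts as a hit. The path closes with C2-C6 at 1.42 Å at the product end of the path and N3-C8 at 1.36 Å.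

How much bonding has developed by then? By bond order is meant the Wiberg bond order in the IAO basis, by charge the IAO charge, at B3LYP-D3(BJ)/def2-SVP. The new bonds carry a C2-C6 bond order of 0.22 at the transition state and an N3-C8 bond order of 0.21. The bonds already present in the partners carry an N5-N3 bond order of 1.51, a C2-N5 bond order of 2.02 and a C6-C8 bond order of 2.63. Measured along the way to the product, C2-C6 has covered 17% of the way to its product bond order, and N3-C8 has covered 16% of the way to its product bond order. On average the two forming bonds stand at 16% of their change in bond order. The blind forecast that the transition state would be early holds: this is an early transition state.

What does reaching this geometry cost, and what does the whole step give back? Energies are given in electronic energy at ωB97M-V/def2-TZVP//B3LYP-D3(BJ)/def2-SVP in the gas phase and a barrier is counted from the separated molecules, unless something else is named. The electronic distortion energy of partner B at B3LYP-D3(BJ)/def2-SVP in the gas phase, 6.2 kcal/mol, is smaller than that of partner A, 11.3 kcal/mol. Between the partners acts an electronic interaction energy of -15.9 kcal/mol between the two distorted partners at the transition state at B3LYP-D3(BJ)/def2-SVP in the gas phase. Over the whole step the calculation records a reaction energy that comes to -119.0 kcal/mol between the separate, relaxed molecules of the two sides, in electronic energy at ωB97M-V/def2-TZVP//B3LYP-D3(BJ)/def2-SVP in the gas phase.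

That leaves the climb itself. The calculation arrives at a barrier that comes to 7.2 kcal/mol above the separated molecules, in electronic energy at ωB97M-V/def2-TZVP//B3LYP-D3(BJ)/def2-SVP in the gas phase. The blind forecast of 12.0 kcal/mol for the barrier in electronic energy above the separated molecules at ωB97M-V/def2-TZVP//B3LYP-D3(BJ)/def2-SVP in the gas phase lies 4.8 kcal/mol over the calculated value.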